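In `CC(C)C[C:7]#[N+:6][CH2-:5].CCC[C:8]#[N:9]>>CCC[C:8]1=[N:9][CH2:5][N:6]=[C:7]1CC(C)C`, C7 carries an isobutyl group and is bonded to N6, which bears the formal positive charge; the other neighbour of N6 is the methylene end C5, which bears the formal negative charge. In the second molecule, C8 carries a propyl group, and N9 is the terminal nitrogen of the cyano group, bonded to C8 alone. The step drawn here, read from left to right, is a 1,3-dipolar cycloaddition of a nitrile ylide to a cyano group. As drawn, two bonds form, C7-C8 and C5-N9, and each joins an atom of one molecule to an atom of the other. The carbon bearing the isobutyl group meets the carbon bearing the propyl group, while the methylene end meets the nitrogen of the cyano group.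

How high is the saddle point between these structures? When one speaks of the barrier of this step, which number does that phrase stand for, given that one saddle point can be quoted as several correct values? How far does the value move when the energy is taken at another level on the same geometries? And where does the step lead?

The setting, unless another is named: electronic energy, ωB97M-V/def2-TZVP//B3LYP-D3(BJ)/def2-SVP, the gas phase, with a barrier measured from the separated molecules. For this saddle point, the calculation arrives at a barrier of 8.9 kcal/mol at ωB97M-V/def2-TZVP//B3LYP-D3(BJ)/def2-SVP in the gas phase, in electronic energy, above the separated molecules. That figure is tied to the convention just named. The geometries can stay as they are while the level changes. Side by side, the barrier in electronic energy above the separated molecules in the gas phase, always with the saddle point and the minima on both sides as optimised at B3LYP-D3(BJ)/def2-SVP, comes to 6.1 kcal/mol at B3LYP-D3(BJ)/def2-SVP, 7.0 kcal/mol at M06-2X/6-31G(d), 10.0 kcal/mol at M06-2X/def2-TZVP, 8.9 kcal/mol at ωB97X-D/6-311+G(d,p) and 8.9 kcal/mol at ωB97M-V/def2-TZVP.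

Each value can also be read as a shift against the level at which the geometries were optimised, the reference for the three comparisons that now come. In the first of these, going from B3LYP-D3(BJ)/def2-SVP to M06-2X/6-31G(d)//B3LYP-D3(BJ)/def2-SVP, in electronic energy in the gas phase, moves the barrier, counted from the separated molecules, by 0.9 kcal/mol: the two values count as about the same. In the second, going from B3LYP-D3(BJ)/def2-SVP to M06-2X/def2-TZVP//B3LYP-D3(BJ)/def2-SVP, in electronic energy in the gas phase, raises the barrier, counted from the separated molecules, by 3.9 kcal/mol. In the third, going from B3LYP-D3(BJ)/def2-SVP to ωB97X-D/6-311+G(d,p)//B3LYP-D3(BJ)/def2-SVP, in electronic energy in the gas phase, raises the barrier, counted from the separated molecules, by 2.8 kcal/mol.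

The other end of the path remains: `CCC[C:8]1=[N:9][CH2:5][N:6]=[C:7]1CC(C)C`, in which C5, N6, C7, C8 and N9 stand in one ring. The step has a reaction energy of -54.4 kcal/mol at B3LYP-D3(BJ)/def2-SVP in the gas phase, in electronic energy, between the minima at the two ends of the path. It has a reaction energy of -58.8 kcal/mol at ωB97M-V/def2-TZVP//B3LYP-D3(BJ)/def2-SVP in the gas phase, in electronic energy, between the minima at the two ends of the path.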